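The question is which bonds change in the step `CC[C@H]1CC[CH2:9][O:7]1>>CC[C@H]1CC[C-:9]=[O+:7]1.[H][H]`, and what barrier the calculation gives for it. On the reacting carbon C9 sit two hydrogens, H9a and H9b; next to C9 stand the ring oxygen O7 and a ring methylene carbon. The other neighbour of O7 is a ring carbon that bears one hydrogen and an ethyl group, and this carbon is a stereocentre. The reactant `CC[C@H]1CCCO1` is a saturated cyclic ether, and its five-membered ring is made of one oxygen and four carbons. The ethyl group is its one substituent, and it stands on neither of the reacting heavy atoms. By its class are meant the steps of two public data sets, computed anew, that share its pattern of bonds formed, broken and changed in order between the same elements.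

One molecule goes in and two come out. C9-H9a breaks. C9-H9b breaks in the same step, so C9 gives up both of its hydrogens. H9a-H9b forms, and the two hydrogens leave as the dihydrogen molecule `[H][H]`. C9-O7 rises to a double bond. What is new in `CC[C@H]1CC[C-:9]=[O+:7]1` is this double bond in the ring: C9 now bears no hydrogen and a formal negative charge, and O7 bears a formal positive charge, so the product is neutral overall. O7 keeps both of its neighbours, and C9 keeps its bond to the ring methylene carbon. The five-membered ring stays closed, and the stereocentre carries its stereo mark on both sides of the reaction. At the saddle point C9, H9a and H9b form a three-membered ring, and C9-O7 lies outside that ring.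

Geometries from B3LYP-D3(BJ)/def2-SVP; on them electronic energies in the gas phase, barriers from the minimum at the reactant end of the path. This step's barrier is 83.7 kcal/mol at B3LYP/def2-SVP and 82.8 kcal/mol at B3LYP-D3(BJ)/def2-SVP: it moves by -0.9 kcal/mol. Among the 75 steps of its class computed alike the median move is -0.7 kcal/mol; between -0.9 kcal/mol and -0.5 kcal/mol lie eight of ten: this step lies at the lower edge of that span. For a next step of this class computed alike: add the class's median to the barrier at B3LYP/def2-SVP and allow for 0.2 kcal/mol: in eight of ten or more of these steps the sum lay that near the barrier at B3LYP-D3(BJ)/def2-SVP. On this step itself 83.7 kcal/mol with the median added gives 83.0 kcal/mol, 0.2 kcal/mol from the 82.8 kcal/mol at B3LYP-D3(BJ)/def2-SVP: within that allowance; with nothing added the two barriers lie 0.9 kcal/mol apart; this step is itself among the 75 steps counted.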